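`[H]/N=[C:8](/C)[NH2:3].[H]/N=[CH:1]\[O:7]C`

Start with the bonds, class. C1-N3 forms and O7-C8 forms, while C1-O7 breaks and C8-N3 breaks. That is the whole ledger: two bonds made, two bonds given up.

Now look at who carries what. In `[H]/N=[C:8](/C)[NH2:3]` the amino nitrogen N3 sits on C8, a carbon that also bears a methyl group and an imine nitrogen. In `[H]/N=[CH:1]\[O:7]C` the methoxy oxygen O7 sits on C1, a carbon that bears a hydrogen and an imine nitrogen. What do the products show? `[H]/N=[C:8](/C)[O:7]C` has the methoxy group on C8, and `[H]/N=[CH:1]\[NH2:3]` has the amino group on C1. The two carbons have swapped their substituents, and both imine groups are drawn the same on either side of the arrow.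

How do four atoms manage such a swap in one step? At the saddle point the reacting atoms C1, N3, C8 and O7 form a ring of four atoms.

You now have two questions. How high is the barrier of this exchange? And what does each level of theory say when it is given the same set of structures? Before any energy, fix the convention: what follows is electronic energy at B3LYP-D3(BJ)/def2-SVP in the gas phase wherever nothing else is named, with each barrier counted from the separated molecules.

Begin with the level that found the geometries. Here you get a 56.9 kcal/mol barrier in electronic energy above the separated molecules at B3LYP-D3(BJ)/def2-SVP in the gas phase. For the balance between the two sides, the same level returns a -1.0 kcal/mol reaction energy in electronic energy between the separate, relaxed molecules of the two sides at B3LYP-D3(BJ)/def2-SVP in the gas phase.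

Next, keep this functional and basis set but leave out the dispersion correction. The single points then yield a 64.3 kcal/mol barrier in electronic energy above the separated molecules at B3LYP/def2-SVP//B3LYP-D3(BJ)/def2-SVP in the gas phase. What is the dispersion term worth at this saddle point? In the calculation, at B3LYP-D3(BJ)/def2-SVP, in electronic energy, the D3(BJ) dispersion term lowers the barrier, counted from the separated molecules, by 7.3 kcal/mol. The balance between the two sides comes out as a -1.2 kcal/mol reaction energy in electronic energy between the separate, relaxed molecules of the two sides at B3LYP/def2-SVP//B3LYP-D3(BJ)/def2-SVP in the gas phase.

Finally, turn to the third level, again as single points on the stored structures. It delivers a 64.6 kcal/mol barrier in electronic energy above the separated molecules at M06-2X/def2-TZVP//B3LYP-D3(BJ)/def2-SVP in the gas phase, and for the two sides a -0.7 kcal/mol reaction energy in electronic energy between the separate, relaxed molecules of the two sides at M06-2X/def2-TZVP//B3LYP-D3(BJ)/def2-SVP in the gas phase. How does that barrier stand against the one you began with? For this saddle point, set against B3LYP-D3(BJ)/def2-SVP, M06-2X/def2-TZVP//B3LYP-D3(BJ)/def2-SVP raises the barrier, counted from the separated molecules, by 7.7 kcal/mol, both in electronic energy in the gas phase.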